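Notes to self on the isobutene ene-type step. What the forecaster could see: the two reactants `C[C:1](C)=[CH2:9]` and `C[NH:8][N:2]=[C:7]=N`, the product `[H]/N=[C:7](\[N:2]=[N:8]/C)[C:1](C)(C)[CH3:9]`, and which bonds change. What it could not see: any energy, length or bond order from the calculation.

Reading the drawn structures myself. C9-H8 forms and C1-C7 forms. N8-H8 breaks. The reacting atoms H8, N8, N2, C7, C1 and C9 make a ring of six at the saddle point. C1 carries two methyl groups, N8 carries one, and C7 sits between two nitrogens. In the product C1 has four carbon neighbours.

Now the forecast. The forecaster reasoned that the two methyl groups on C1 would let that carbon tolerate positive character as the hydrogen goes onto C9, and it reasoned that this polarisation should help the barrier. The forecaster argued that making a quaternary carbon next to a carbon with two nitrogens should cost something against a plainer alkene. It thought that the methyl group on N8 would weaken the bond to H8 a little and ease the transfer. Weighing these, the forecaster expected a barrier of the kind it judged typical for a gas-phase hetero-ene process. For the hydrogen it expected a roughly symmetric transfer, with H8 closer to N8 than to C9. The forecaster concluded that the transition state would be central.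

Next, what the calculation gives, geometry first. The saddle point has C9-H8 at 1.24 Å and C1-C7 at 2.36 Å and N8-H8 at 1.44 Å at the transition state. A note on definitions for the rest: bond orders are Wiberg bond orders in the IAO basis and charges are IAO charges, at B3LYP-D3(BJ)/def2-SVP on the data set's geometries. The two bonds to the hydrogen come out as C9-H8 with a bond order of 0.59 at the transition state and N8-H8 with a bond order of 0.32. The carbon-carbon contact comes out as C1-C7 with a bond order of 0.26. On how far each has changed: C9-H8 has made 62% of its change in bond order, and N8-H8 has made 65% of its change in bond order. For the third bond, C1-C7 has made 28% of its change in bond order. On the three changing bonds side by side: at the transition state, C9-H8 is further along than C1-C7, and at the transition state, N8-H8 is further along than C1-C7. As an overall figure, on average the three forming and breaking bonds stand at 51% of their change in bond order at the transition state. The charges the calculation gives include 0.10 e on C1 and -0.39 e on C9.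

Then the energies, and the convention for them: energies are given in electronic energy at B3LYP-D3/TZVP in the gas phase, unless something else is named, and a barrier is counted from the separate reactants, each as the data set optimised it on its own. The energies are the RGD1 data set's own, at B3LYP-D3/TZVP; the set assigned the saddle point to this reaction with a trained classifier and reports no path followed from it at a DFT level; bond orders and charges are ours, at B3LYP-D3(BJ)/def2-SVP on the data set's geometries. The calculation gives a 36.1 kcal/mol barrier in electronic energy at B3LYP-D3/TZVP in the gas phase (above the separate reactants, each as the data set optimised it on its own). Between the two sides it gives a reaction energy in electronic energy at B3LYP-D3/TZVP in the gas phase (between the molecules of the two sides, each as the data set optimised it on its own) that comes to -14.8 kcal/mol. For the way back it gives a reverse barrier in electronic energy at B3LYP-D3/TZVP in the gas phase (above the product as the data set optimised it on its own) that comes to 50.9 kcal/mol.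

Verdicts, item by item. On the barrier: the blind forecast of 30.0 kcal/mol for the barrier in electronic energy at B3LYP-D3/TZVP in the gas phase (above the separate reactants, each as the data set optimised it on its own) lies 6.1 kcal/mol under the calculated value. On the bond that H8 makes to carbon: the blind forecast of 1.42 Å for C9-H8 at the transition state is 0.18 Å longer than the calculated value. On the bond that H8 gives up at nitrogen: the forecast of 1.28 Å for N8-H8 is 0.16 Å shorter than the calculated value. On the position of the transition state: the blind forecast that the transition state would be central holds: the transition state is central.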